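`CN(C)C(=O)[C@H:4]1[CH2:8][C@@H:2]2[CH:10]=[CH:7][C@H:1]1[CH:3]=[CH:5]2>>CN(C)C(=O)[CH:4]=[CH2:8].[cH:2]1[cH:10][cH:7][cH:1][cH:3][cH:5]1`

`N#CC[C@@H:4]1[CH2:8][C@H:2]2[CH:10]=[CH:7][C@@H:1]1[CH:3]=[CH:5]2>>N#CC[CH:4]=[CH2:8].[cH:2]1[cH:10][cH:7][cH:1][cH:3][cH:5]1`

Read from left to right, both reactions drawn here are of one class: each is a retro-Diels-Alder loss of an alkene from a bicyclooctadiene to an arene.

Same in both: the bicyclic core and the bond changes. Each reactant has two bridgehead carbons, C1 and C2, joined by three two-carbon bridges. Two bridges are drawn as alkenes, C3-C5 and C10-C7; the third, C4-C8, is saturated, and C8 is a methylene carbon. Two bonds break, C2-C8 and C1-C4, and that cuts the C4-C8 bridge out of the core. Nothing new joins atoms that were apart. C4-C8 rises to a double bond. The other six carbons, C1, C3, C5, C2, C10 and C7, stay as one ring and end as benzene, `[cH:2]1[cH:10][cH:7][cH:1][cH:3][cH:5]1`, the same product in both. The one change is the group on C4. In the dimethylcarbamoyl member it is a carbonyl carbon bonded directly to C4, bearing oxygen and a dimethylamino nitrogen. In the cyanomethyl member it is a methylene carbon bonded to C4 and ending in a cyano group. Either way the group sits right on a reacting atom: C4 loses its bond to C1 and keeps the group. The other product is an alkene with the group on C4 and C8 as its methylene end: `C=CC(=O)N(C)C` in the dimethylcarbamoyl member, `C=CCC#N` in the cyanomethyl member.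

Both kinds of energy rest on the geometries computed at B3LYP-D3(BJ)/def2-SVP, and the harmonic frequencies are computed there too; the level and the medium stay the same throughout: B3LYP-D3(BJ)/def2-SVP, in the gas phase; no lower barrier is named where the two lie within 1.0 kcal/mol; either member's barrier starts from the reactant at its lowest located minimum; for the free energies every molecule counts as an ideal gas at 1 atm and 298.15 K.

In electronic energy the barrier is 23.0 kcal/mol for the dimethylcarbamoyl member and 28.6 kcal/mol for the cyanomethyl member, a gap of 5.6 kcal/mol with the dimethylcarbamoyl member as the lower.

In free energy one finds a barrier of 19.9 kcal/mol for the dimethylcarbamoyl member and of 25.7 kcal/mol for the cyanomethyl member; the dimethylcarbamoyl member's is the lower by 5.8 kcal/mol.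

Between electronic energy and free energy the two barriers move by -3.1 kcal/mol (the dimethylcarbamoyl member) and -2.9 kcal/mol (the cyanomethyl member); the cyanomethyl member's barrier less the dimethylcarbamoyl member's makes a gap of +5.6 kcal/mol before the change and of +5.8 kcal/mol after, a move of 0.2 kcal/mol.

Among 130 counted pairs that 110 reactions of the class form, the sizes of the moves have these medians: 2.9 kcal/mol for a barrier, 0.2 kcal/mol for a gap; for eight of ten gaps the move is 0.6 kcal/mol or less; the order that is called in electronic energy, in 61 pairs, stands in free energy in 60, is turned round in none and is too close to call in 1; this pair is one of those counted.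

If a further pair of this class is in question, the gap in electronic energy stands for the gap in free energy, give or take 0.6 kcal/mol in eight cases of ten; against a gap's 0.2 kcal/mol, a barrier's own median move is 2.9 kcal/mol: twice as much or more; these numbers leave aside how near the harmonic treatment comes to the truth.

For this pair the gap's move is 0.2 kcal/mol: within the 0.6 kcal/mol that covers eight cases of ten; and the order stands: the lower barrier is the dimethylcarbamoyl member's in electronic energy and in free energy.

How often such an estimate holds was counted on some computed cases of the class; for further cases it may hold less often.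

Outside that comparison, on the same geometries, the more reliable ωB97M-V/def2-TZVP gives electronic barriers of 30.7 kcal/mol for the dimethylcarbamoyl member and 35.6 kcal/mol for the cyanomethyl member.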